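`[CH2:8]=[N+:1]=[N-:2].O=C1C=CC(=O)N1C[CH:9]=[CH2:3]`

I start with the ring of reacting atoms at the saddle point. It has five members: C8, N1, N2, C3 and C9. Three of them come from `[CH2:8]=[N+:1]=[N-:2]`, namely C8, N1 and N2. The other two, C9 and C3, are the allyl double bond of `O=C1C=CC(=O)N1C[CH:9]=[CH2:3]`. That alkene hangs on the imide nitrogen through a methylene group.

Now I read the changes off the structures. C8-C9 forms. N2-C3 forms. C8-N1 drops to a single bond. C9-C3 drops to a single bond. The result is `O=C1C=CC(=O)N1C[C@H:9]1[CH2:8][N:1]=[N:2][CH2:3]1`. I commit to that as the whole step.

Next I need a frame for the energies. My convention: unless something else is named, an energy here is an electronic energy at B3LYP-D3(BJ)/def2-SVP in the gas phase, and a barrier is counted from the separated molecules. The saddle point and the minima on both sides were optimised at that level. Every other level is a single point on those geometries.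

What is open? How does the barrier differ once I leave the level of the geometries? By how much, and which way? I take the levels one after another.

I begin with the shifts. As a start, in electronic energy in the gas phase, the change from B3LYP-D3(BJ)/def2-SVP to B3LYP/6-31G(d)//B3LYP-D3(BJ)/def2-SVP raises the barrier, counted from the separated molecules, by 5.3 kcal/mol. Then I move on: in electronic energy in the gas phase, the change from B3LYP-D3(BJ)/def2-SVP to M06-2X/6-311+G(d,p)//B3LYP-D3(BJ)/def2-SVP raises the barrier, counted from the separated molecules, by 3.4 kcal/mol. For the third level, in electronic energy in the gas phase, the change from B3LYP-D3(BJ)/def2-SVP to ωB97X-D/def2-TZVP//B3LYP-D3(BJ)/def2-SVP raises the barrier, counted from the separated molecules, by 6.4 kcal/mol.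

Now the barriers themselves, in the same order. The geometry's own level comes out with a 10.4 kcal/mol barrier in electronic energy above the separated molecules at B3LYP-D3(BJ)/def2-SVP in the gas phase. The calculation then finds a 15.7 kcal/mol barrier in electronic energy above the separated molecules at B3LYP/6-31G(d)//B3LYP-D3(BJ)/def2-SVP in the gas phase. The next single point has a 13.8 kcal/mol barrier in electronic energy above the separated molecules at M06-2X/6-311+G(d,p)//B3LYP-D3(BJ)/def2-SVP in the gas phase. I close the row with a 16.8 kcal/mol barrier in electronic energy above the separated molecules at ωB97X-D/def2-TZVP//B3LYP-D3(BJ)/def2-SVP in the gas phase.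

And the reaction energy, from the reactants to the product? The starting level yields a reaction energy of -36.9 kcal/mol in electronic energy between the separate, relaxed molecules of the two sides at B3LYP-D3(BJ)/def2-SVP in the gas phase. Computed next is a reaction energy of -34.8 kcal/mol in electronic energy between the separate, relaxed molecules of the two sides at B3LYP/6-31G(d)//B3LYP-D3(BJ)/def2-SVP in the gas phase. After it stands a reaction energy of -41.1 kcal/mol in electronic energy between the separate, relaxed molecules of the two sides at M06-2X/6-311+G(d,p)//B3LYP-D3(BJ)/def2-SVP in the gas phase. The remaining entry is a reaction energy of -38.9 kcal/mol in electronic energy between the separate, relaxed molecules of the two sides at ωB97X-D/def2-TZVP//B3LYP-D3(BJ)/def2-SVP in the gas phase.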